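"How high is the barrier of this step, when one saddle point can be quoted as so many different numbers?"

Let us begin with the drawing, `CC[C:3]#[C:8][CH2:9][B:5](OC)OC.[CH2:4]=[O:6]>>CC[C:3](=[C:8]=[CH2:9])[CH2:4][O:6][B:5](OC)OC`, and look at what sits on the reacting atoms. B5 carries two methoxy groups and is bonded to the methylene carbon C9. C9 is joined to C8, and the triple bond runs from C8 to C3, which bears an ethyl group. The partner is formaldehyde, with two hydrogens on C4 and a double bond to O6.

As drawn, from left to right, this step is a propargylboration of an aldehyde, in which the far end of the triple bond takes the carbonyl carbon over a ring of six.

Reading both sides, C3-C4 forms and B5-O6 forms, while C9-B5 breaks. In the same step, C3-C8 drops to a double bond, C8-C9 rises to a double bond and O6-C4 drops to a single bond.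

Before any number, consider what the structures alone suggested to a forecaster. The forecaster pictured O6 binding the empty orbital of B5 and C3 attacking C4 in one cyclic move. The two methoxy groups should make B5 a weaker Lewis acid and push the barrier up. Formaldehyde should be a very reactive and strongly electrophilic partner. The forecaster judged that the ethyl group on C3 would matter little. The forecaster argued that a strong boron-oxygen bond and a new carbon-carbon bond should outweigh the lost carbon-boron bond and carbonyl pi bond. It also expected the change from alkyne to allene to cost a small amount of energy.

Now for the numbers, each of which belongs to one and the same saddle point. To start, unless something else is named, an energy here is an electronic energy at ωB97M-V/def2-TZVP on geometries from B3LYP-D3(BJ)/def2-SVP in the gas phase, and a barrier is counted from the separated molecules. The calculation gives a 3.8 kcal/mol barrier in electronic energy above the separated molecules at ωB97M-V/def2-TZVP//B3LYP-D3(BJ)/def2-SVP in the gas phase. The blind forecast of 13.0 kcal/mol for the barrier in electronic energy above the separated molecules at ωB97M-V/def2-TZVP//B3LYP-D3(BJ)/def2-SVP in the gas phase came out 9.2 kcal/mol too high.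

Next we count the vibrations of the molecules at their lowest level. That step leads to a 6.0 kcal/mol barrier in electronic energy with zero-point energy above the separated molecules at ωB97M-V/def2-TZVP//B3LYP-D3(BJ)/def2-SVP in the gas phase.

The enthalpy of activation is the heat content of the saddle point minus that of the separated molecules, with zero-point and thermal motion included beside the electronic energy. For this quantity the saddle point shows a 4.5 kcal/mol barrier in enthalpy above the separated molecules at ωB97M-V/def2-TZVP//B3LYP-D3(BJ)/def2-SVP in the gas phase.

Free energy is the next stop, and there we meet a 19.0 kcal/mol barrier in free energy (harmonic, 1 atm) above the separated molecules at ωB97M-V/def2-TZVP//B3LYP-D3(BJ)/def2-SVP in the gas phase. Treating the low modes differently leads to an 18.6 kcal/mol barrier in free energy (low modes after Grimme, 1 atm) above the separated molecules at ωB97M-V/def2-TZVP//B3LYP-D3(BJ)/def2-SVP in the gas phase.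

The standard state is the last choice on our list. The harmonic treatment then comes to a 17.1 kcal/mol barrier in free energy (harmonic, 1 M) above the separated molecules at ωB97M-V/def2-TZVP//B3LYP-D3(BJ)/def2-SVP in the gas phase. With the low modes after Grimme, the figure is a 16.7 kcal/mol barrier in free energy (low modes after Grimme, 1 M) above the separated molecules at ωB97M-V/def2-TZVP//B3LYP-D3(BJ)/def2-SVP in the gas phase.

Where does the step lead? The path first offers a -43.2 kcal/mol reaction energy in electronic energy between the minima at the two ends of the path at B3LYP-D3(BJ)/def2-SVP in the gas phase. It also has a -41.9 kcal/mol reaction energy in electronic energy between the minima at the two ends of the path at ωB97M-V/def2-TZVP//B3LYP-D3(BJ)/def2-SVP in the gas phase. The two sides show a -47.3 kcal/mol reaction energy in electronic energy between the separate, relaxed molecules of the two sides at ωB97M-V/def2-TZVP//B3LYP-D3(BJ)/def2-SVP in the gas phase. The blind forecast of -30.0 kcal/mol for the reaction energy in electronic energy between the separate, relaxed molecules of the two sides at ωB97M-V/def2-TZVP//B3LYP-D3(BJ)/def2-SVP in the gas phase came out 17.3 kcal/mol too high.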